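Look with me at today's step: `Clc1ccc(/[CH:5]=[S+:7]/[O-:8])cc1.C[C:1]#[C:2]C(F)F>>C[C:1]1=[C:2](C(F)F)[C@H:5](c2ccc(Cl)cc2)[S:7][O:8]1`. The forecaster thought that the substituents would decide how unevenly the two new bonds would grow. Hold on to that thought while we read the drawing properly.

As drawn, from left to right, this step is a 1,3-dipolar cycloaddition of a sulfine (a thiocarbonyl oxide) to an alkyne. Partner A is `[O-:8]/[S+:7]=[CH:5]/c1ccc(Cl)cc1`, which bears C5, S7 and O8, and partner B is `C[C:1]#[C:2]C(F)F`, which bears C1 and C2.

What can you read off without any computing? C5 carries a hydrogen and the chlorophenyl group, and it is double-bonded to S7. S7 bears a formal plus charge, and O8 bears a formal minus charge. On the other partner, C1 carries the methyl group, C2 carries the difluoromethyl group, and a triple bond joins them. Two bonds must form, C5-C2 and O8-C1. C5-S7 drops to a single bond, and C2-C1 drops to a double bond. The product ring as drawn has five atoms: C5, S7, O8, C1 and C2.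

So what did the forecaster make of all this? The forecaster reasoned that C5 was the softer, more carbon-like end of the sulfine. It thought C5 would seek out C2, the alkyne carbon with the difluoromethyl group. The forecaster judged O8 to be the harder end, and it thought the bond from O8 to C1 would be weaker at the transition state. The forecaster expected C5-C2 to be clearly the shorter of the two forming bonds.

How high would the barrier be? The forecaster reasoned that the alkyne would be sluggish because bending its linear framework would cost energy. It thought the sulfine would be only moderately reactive because conjugation at C5 and the polarised sulfur-oxygen bond would stabilise the reactant. The forecaster assumed that the difluoromethyl group would help somewhat by lowering the empty orbital of the alkyne. The forecaster concluded that these effects would balance out at a definite barrier above the complex. And the look of the transition state? The forecaster pictured both forming bonds as still long and the alkyne as only starting to bend, and it concluded that the transition state would sit centrally between the two ends.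

Now let us turn to the calculation. The path has a single stage, and its saddle point has a single imaginary frequency of 379i cm-1. How do the forming bonds share that motion? C5-C2 makes up 48% of the stretching of the two forming bonds in the imaginary mode, and O8-C1 makes up 52% of the stretching of the two forming bonds in the imaginary mode.

Take the bond from C5 to C2. The path ends with a C5-C2 distance of 1.52 Å at the product end of the path, and the optimised saddle point has a C5-C2 distance of 2.24 Å at the transition state. The forecast of 2.18 Å for C5-C2 came out 0.06 Å too short, which counts as a hit.

What about the oxygen end? Here the product structure shows an O8-C1 distance of 1.36 Å at the product end of the path, and the saddle point carries an O8-C1 distance of 2.15 Å at the transition state. The forecast of 2.40 Å for O8-C1 came out 0.25 Å too long. The guess that C5-C2 would be clearly the shorter forming bond does not hold: it is the longer of the two at the transition state.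

Now the bond orders. The charges are IAO charges and the bond orders are of Wiberg's kind, in the IAO basis, at B3LYP-D3(BJ)/def2-SVP. The bond order of C5-C2 at the transition state, 0.31, and that of O8-C1, 0.28, are about the same. Among the bonds present from the start, the transition state shows C5-S7 with a bond order of 1.29 at the transition state, C2-C1 with a bond order of 2.40 and O8-S7 with a bond order of 1.15. How far along is the bond making? C5-C2 stands at 32% of its change in bond order, and O8-C1 stands at 26% of its change in bond order. On average the two forming bonds stand at 29% of their change in bond order. The blind forecast that the transition state would be central does not hold: the transition state is early.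

How much charge crosses between the partners at that point? Partner A has taken up 0.03 e of charge at the transition state, and partner B has given up 0.03 e of charge at the transition state.

Now we come to the energies. Unless something else is named, an energy here is a free energy (harmonic, 1 atm) at ωB97M-V/def2-TZVP on geometries from B3LYP-D3(BJ)/def2-SVP in the gas phase, and a barrier is counted from the complex of the two partners. Which pair of frontier orbitals lies closer? The gap from the HOMO of partner A to the LUMO of partner B at B3LYP-D3(BJ)/def2-SVP, 6.5 eV, is larger than the gap from the HOMO of partner B to the LUMO of partner A at B3LYP-D3(BJ)/def2-SVP, 5.0 eV.

What does the whole step deliver? The calculation gives a reaction energy in free energy (harmonic, 1 atm) between the minima at the two ends of the path at ωB97M-V/def2-TZVP//B3LYP-D3(BJ)/def2-SVP in the gas phase that comes to -43.4 kcal/mol.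

Does a continuum medium matter for the climb? Going from the gas phase to a conductor-like polarizable continuum model of acetonitrile at B3LYP-D3(BJ)/def2-SVP, in electronic energy, raises the barrier, counted from the complex of the two partners, by 1.1 kcal/mol. For the other polarity, going from the gas phase to the SMD (solvation model based on density) continuum model of toluene at B3LYP-D3(BJ)/def2-SVP, in electronic energy, moves the barrier, counted from the complex of the two partners, by 0.4 kcal/mol, which counts as about the same.

And the climb itself, how high is it? With the saddle point and the minima on both sides kept as optimised at B3LYP-D3(BJ)/def2-SVP, the barrier in free energy (harmonic, 1 atm) above the complex of the two partners in the gas phase comes to 20.0 kcal/mol at B3LYP-D3(BJ)/def2-SVP, 23.8 kcal/mol at B3LYP/6-31G(d), 19.9 kcal/mol at B3LYP-D3(BJ)/6-31G(d), 23.0 kcal/mol at PBE0-D3(BJ)/def2-TZVP and 25.3 kcal/mol at ωB97M-V/def2-TZVP. The blind forecast of 23.0 kcal/mol for the barrier in free energy (harmonic, 1 atm) above the complex of the two partners at ωB97M-V/def2-TZVP//B3LYP-D3(BJ)/def2-SVP in the gas phase came out 2.3 kcal/mol too low.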